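What sits on the reacting atoms? The step as drawn is `c1cncc([C:6](COC/[CH:3]=[CH:9]/[CH:1]=[CH2:5])=[CH2:7])c1>>c1cncc([C@:6]23COC[C@H:3]2[CH:9]=[CH:1][CH2:5][CH2:7]3)c1`. The reactant, `[CH2:5]=[CH:1]/[CH:9]=[CH:3]/COC[C:6](=[CH2:7])c1cccnc1`, is one open chain with a pyridine ring at one end. C6 carries that ring, bonded through the ring carbon meta to the nitrogen, and also a methylene group that leads to the ether oxygen. C7 is a bare methylene end, double-bonded to C6. On the other side of the oxygen, another methylene group joins C3. C3, C9 and C1 each bear one hydrogen, and C5 is again a methylene end. The tether between C3 and C6 is therefore three atoms long: methylene, oxygen, methylene. C6 is the one atom of the set that bears a ring.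

The step drawn here, read from left to right, is an intramolecular Diels-Alder reaction.

Which atoms play which part inside this one molecule? The four carbons C3, C9, C1 and C5 make up the diene, with its double bonds C9-C3 and C5-C1 joined through C1-C9. The remaining double bond, C7-C6, stands at the other end of the tether and takes up the diene.

Which bonds change? Two bonds form. C5-C7 joins the two methylene ends, and C3-C6 joins the two carbons that carry the tether. No bond breaks. C9-C3, C5-C1 and C7-C6 each drop to a single bond, and C1-C9 rises to a double bond.

What do the two new bonds join, group by group? C5 and C7 bear only hydrogens beyond the carbons of the chain. C3 bears a hydrogen and the tether, while C6 bears the tether and the pyridine ring.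

What does the product look like? In `[CH:1]1=[CH:9][C@@H:3]2COC[C@:6]2(c2cccnc2)[CH2:7][CH2:5]1` the atoms C3, C9, C1, C5, C7 and C6 form a six-membered carbocycle with one double bond, at C1-C9. The tether and C3-C6 close a five-membered ring that holds the oxygen, and the two rings share C3-C6. C6 now has four carbon neighbours, one of them in the pyridine ring, and C3 keeps its hydrogen. The product is drawn with a defined configuration at both C3 and C6.

Counted from the minimum at the reactant end of the path, the energies are electronic, at B3LYP-D3(BJ)/def2-SVP in the gas phase; how far a bond has come is measured by the share made of its change in Wiberg bond order from end to end of the path. 17.9 kcal/mol up to the saddle point, -32.8 kcal/mol from end to end of the path. At the saddle point C5-C7 measures 2.12 Å (bond order 0.45) and C3-C6 measures 2.43 Å (bond order 0.24).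

35%: so far, on the mean, the two forming bonds have come at the saddle point; over 166 steps of the class, computed alike, the median is 35%, and the middle eight tenths run from 33% to 38%: this step lies inside that span. Halved at the median of their reaction energies, -36.3 kcal/mol, these steps show a median of 34% at the saddle points of the more downhill half and of 37% in the other half: in this class the bonds have come less far at the saddle points of the more downhill steps; this step is of the less downhill half. Beside two other classes computed alike, from the most downhill on, each with its median reaction energy and the median of how far the bonds have come at its saddle points: this step's class, 166 steps: -36.3 kcal/mol, 35%; a ring closure of an alpha-diazoimine to a 1,2,3-triazole, 54 steps: -22.4 kcal/mol, 20%; a loss of dinitrogen from a 2,5-disubstituted tetrazole to a nitrile imine, 74 steps: +20.4 kcal/mol, 68%. A next step of this step's class has 3 points to allow for around the class's median: eight of ten or more of its steps keep within that; less far the more downhill that next step is.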